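`Br[c:2]1[cH:4][cH:6]o[cH:9]1.CO/[CH:3]=[CH:5]/C#N`

Before any barrier is trusted, ask what is being crossed. At the saddle point the reacting atoms C2, C4, C6, C5, C3 and C9 form a ring of six atoms, and its shape is exo. The two molecules that bring these atoms are `Br[c:2]1[cH:4][cH:6]o[cH:9]1`, a ring of five atoms with one oxygen and a bromine on C2, and `CO/[CH:3]=[CH:5]/C#N`, an alkene with a methoxy group on C3 and a cyano group on C5. The product is `CO[C@H:3]1[C@@H:9]2O[C@@H:6]([CH:4]=[C:2]2Br)[C@@H:5]1C#N`.

What has to happen, read from the drawn structures alone? C6-C5 forms, and C9-C3 forms as well; these are the two new bonds. C6-C4 drops to a single bond, C2-C9 drops to a single bond, and C5-C3 drops to a single bond. C4-C2 rises to a double bond. The oxygen keeps its bonds to C6 and C9 and ends as a bridge between them, and the bromine stays on C2.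

How high is the saddle point, and how much does the answer depend on the level that is asked? A convention has to be fixed at this point: the level is B3LYP-D3(BJ)/def2-SVP in the gas phase and the energies are given in electronic energy, unless something else is named; a barrier is counted from the separated molecules. The saddle point and the minima on both sides were optimised there, and every other level is a single point on those geometries.

What does a change of basis set alone do to the number? By the calculation, in electronic energy in the gas phase, the change from B3LYP-D3(BJ)/def2-SVP to B3LYP-D3(BJ)/6-31G(d)//B3LYP-D3(BJ)/def2-SVP moves the barrier, counted from the separated molecules, by 0.7 kcal/mol, which counts as about the same.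

What happens when the basis set is kept and the other name changes? Here, in electronic energy in the gas phase, the change from B3LYP-D3(BJ)/def2-SVP to PBE0-D3(BJ)/def2-SVP//B3LYP-D3(BJ)/def2-SVP lowers the barrier, counted from the separated molecules, by 3.5 kcal/mol.

And when both parts of the name change? In that case, in electronic energy in the gas phase, the change from B3LYP-D3(BJ)/def2-SVP to ωB97M-V/def2-TZVP//B3LYP-D3(BJ)/def2-SVP raises the barrier, counted from the separated molecules, by 2.8 kcal/mol.

A shift says nothing until the value it starts from is known. Which barriers stand behind these three shifts? The computed answer is that with the saddle point and the minima on both sides kept as optimised at B3LYP-D3(BJ)/def2-SVP, the barrier in electronic energy above the separated molecules in the gas phase comes to 21.8 kcal/mol at B3LYP-D3(BJ)/def2-SVP, 21.1 kcal/mol at B3LYP-D3(BJ)/6-31G(d), 18.3 kcal/mol at PBE0-D3(BJ)/def2-SVP and 24.6 kcal/mol at ωB97M-V/def2-TZVP.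

One question remains open: where does the product lie against the separated molecules? At the geometry's own level the computation yields a reaction energy in electronic energy between the separate, relaxed molecules of the two sides at B3LYP-D3(BJ)/def2-SVP in the gas phase that comes to -3.8 kcal/mol. With the other basis set there is a reaction energy in electronic energy between the separate, relaxed molecules of the two sides at B3LYP-D3(BJ)/6-31G(d)//B3LYP-D3(BJ)/def2-SVP in the gas phase that comes to -6.1 kcal/mol. The third level returns a reaction energy in electronic energy between the separate, relaxed molecules of the two sides at PBE0-D3(BJ)/def2-SVP//B3LYP-D3(BJ)/def2-SVP in the gas phase that comes to -12.1 kcal/mol. The fourth level has a reaction energy in electronic energy between the separate, relaxed molecules of the two sides at ωB97M-V/def2-TZVP//B3LYP-D3(BJ)/def2-SVP in the gas phase that comes to -9.5 kcal/mol.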